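Start with the drawn reactant of the oxazol-2-yl member, `O=[C:9]1[CH2:2]/[C:4](=C/c2ncco2)[O:6]1`. It is a four-membered lactone with an exocyclic double bond. C9 is the carbonyl carbon, C2 a methylene, O6 the ring oxygen, and C4 the ring carbon that carries the exocyclic double bond. The far end of that double bond is a methine, and the group on it is the one thing that varies: an oxazol-2-yl ring here, a trifluoromethoxy group in `O=[C:9]1[CH2:2]/[C:4](=C/OC(F)(F)F)[O:6]1`. The varied group sits on no reacting atom; it stands on the atom next to C4.

What must happen to this ring? The whole step, for the oxazol-2-yl member, is `O=[C:9]1[CH2:2]/[C:4](=C/c2ncco2)[O:6]1>>O=[C:9]=[O:6].C(c1ncco1)=[C:4]=[CH2:2]`. C2-C9 breaks and O6-C4 breaks. C2-C4 rises to a double bond, and C9-O6 rises to a double bond. One product is carbon dioxide, the other an allene with C4 at its centre, and the varied group stays on the methine end of that allene.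

What might the varied group do to this step? The forecaster reasoned that charge separation would build up as the ring bonds stretch. It expected the hydrocarbon part to turn electron-poor at C4 and the methine. It argued that the oxazol-2-yl ring would spread that charge by conjugation with the growing allene. It expected only weak donation from the trifluoromethoxy oxygen, and it expected strong inductive withdrawal to work against an electron-poor methine. The forecaster concluded that the oxazol-2-yl member would have the lower barrier, and it expected a gap of a definite size.

Barriers are counted from the reactant at its lowest located minimum; unless something else is named they are given in electronic energy, in the gas phase, at ωB97M-V/def2-TZVP//B3LYP-D3(BJ)/def2-SVP. The blind forecast that the oxazol-2-yl member would have the lower barrier holds: the barrier in electronic energy above the reactant at its lowest located minimum at ωB97M-V/def2-TZVP//B3LYP-D3(BJ)/def2-SVP in the gas phase for the oxazol-2-yl member, 55.7 kcal/mol, is lower than that for the trifluoromethoxy member, 58.8 kcal/mol. On the size of the gap, the blind forecast of 3.0 kcal/mol for the gap by which the oxazol-2-yl member would lie below the other, both barriers taken in electronic energy above the reactant at its lowest located minimum at ωB97M-V/def2-TZVP//B3LYP-D3(BJ)/def2-SVP in the gas phase, came out 0.1 kcal/mol too small, which counts as a hit.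

In the calculation, the barrier in electronic energy above the reactant at its lowest located minimum at ωB97M-V/def2-TZVP//B3LYP-D3(BJ)/def2-SVP in the gas phase of the oxazol-2-yl member lies 3.1 kcal/mol below that of the trifluoromethoxy member. For comparison, the barrier in electronic energy above the reactant at its lowest located minimum at B3LYP-D3(BJ)/def2-SVP in the gas phase for the trifluoromethoxy member, 54.5 kcal/mol, is higher than that for the oxazol-2-yl member, 51.7 kcal/mol.

What do the two transition states look like? The varied group stands next to C4. The bond to look at now is O6-C4. O6-C4 at the transition state of the trifluoromethoxy member, 2.03 Å, is shorter than that bond at the transition state of the oxazol-2-yl member, 2.10 Å. For the other breaking bond, C2-C9 at the transition state of the oxazol-2-yl member, 1.85 Å, is shorter than that bond at the transition state of the trifluoromethoxy member, 1.89 Å.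

How far has each bond come? The bond orders are of Wiberg's kind, in the IAO basis, at B3LYP-D3(BJ)/def2-SVP. The mean share of their change in bond order that the two breaking bonds have made at the transition state of the trifluoromethoxy member, 63%, and that at the transition state of the oxazol-2-yl member, 63%, are about the same. O6-C4 is further along than C2-C9 at the transition state of the oxazol-2-yl member, and O6-C4 is further along than C2-C9 at the transition state of the trifluoromethoxy member. The transition state is late in both members.

How evenly do the two bonds change within each member? The synchronicity at the transition state of the oxazol-2-yl member, 0.76, is smaller than that at the transition state of the trifluoromethoxy member, 0.82. And where does the step end? The reaction energy in electronic energy between the separate, relaxed molecules of the two sides at ωB97M-V/def2-TZVP//B3LYP-D3(BJ)/def2-SVP in the gas phase for the trifluoromethoxy member, 0.4 kcal/mol, and that for the oxazol-2-yl member, 0.7 kcal/mol, are about the same.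

Does the O6-C4 distance at the transition state go along with the barrier in this pair? In this pair the lower barrier in electronic energy above the reactant at its lowest located minimum at ωB97M-V/def2-TZVP//B3LYP-D3(BJ)/def2-SVP in the gas phase goes with the longer O6-C4 distance at the transition state.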